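The atoms and their bonds stay the same on both sides of this step, and one drawing serves for start and end: `N#Cc1cnccc1COc1cn[c:5]([N:1]2[CH2:2][CH2:6][N:3]([c:7]3onc(C(F)(F)F)[n:8]3)[CH2:4][CH2:10]2)[n:9]c1`. No bond forms or breaks: this is a piperazine ring leaving its chair. The moving part is the ring itself, made of N1, C2, C6, N3, C4 and C10. N1 carries a pyrimidine through C5, and N3 carries an oxadiazole through C7, with a trifluoromethyl group on that oxadiazole. A pyridine bearing a nitrile hangs from the far end of the pyrimidine through an oxymethylene link. Both geometries and energies were computed with the neural network potential OrbMol v2.

The forecaster, with only the drawing and the motion to go on, began at the two ring nitrogens, judging that N1 gave its lone pair into the pyrimidine carbon C5 and N3 gave its own into the oxadiazole carbon C7, whose ring the trifluoromethyl group depleted further. Both nitrogens were therefore taken to be nearly planar, N3 perhaps the flatter, and the chair was pictured as flattened at both ends. Planar nitrogens seemed to make small torsional demands, which left eclipsing about the C2-C6 and C4-C10 bridges as the main cost of leaving the chair, and the barrier was placed somewhat below the cyclohexane value. A modest penalty was added, as twisting the ring would partly misalign the lone pairs with the aromatic systems. Flagpole clash in a boat was judged small, with the aryl groups pointing outward from flat nitrogens. The distant pyridylmethoxy arm was given no part in the matter, and the gas phase offered nothing to favour a more polar form. The forecast ended on a twist-boat product lying above the chair.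

The calculation follows the ring from start to end. The ring starts as a chair and ends as a boat-like form. The potential was fitted to ωB97M-V with def2-TZVPD. At the transition state the angle sum at N3 comes to 360°; it is about 355° in the chair and about 360° in the boat-like form. The departure from flat about C5-N1 is about 10° in the transition structure. At the transition state the tilt about N3-C7, counted from flat, comes to about 0°. The zero is the starting form, in gas-phase electronic energy. This step carries a barrier of 6.8 kcal/mol. The path started from a single starting conformer. For the barrier the forecast stood at 8.5 kcal/mol, 1.7 kcal/mol too high. The end lies 2.3 kcal/mol above the start. For the end minus the start the guess came to 4.5 kcal/mol, 2.2 kcal/mol too high. The boat-like form faces a barrier of 4.5 kcal/mol for the way back. The step ends short of the other chair, which was not computed.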